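Which bonds change in `C[C@:6]1(C(F)F)[CH2:8][C:5](=O)[O:1]1>>C[C:6](C(F)F)=[O:1].O=[C:5]=[CH2:8]`, and how much does its barrier depend on the kind of calculation behind it?

Begin with the groups at the labelled atoms. C6 carries a methyl group and a difluoromethyl group, and it is a stereocentre as drawn. C8 is a methylene carbon, with two hydrogens beside its two ring neighbours. C5 carries a carbonyl oxygen outside the ring, and O1 is bonded to C5 and C6 and to nothing else. The step drawn here, read from left to right, is a [2+2] cycloreversion of a beta-lactone to a ketene and a carbonyl compound.

The reactant `C[C@:6]1(C(F)F)[CH2:8][C:5](=O)[O:1]1` has a four-membered ring of one oxygen and three carbons. Walk round it: O1 is bonded to C5, C5 to C8, C8 to C6, and C6 back to O1. The ester group lies inside this ring, with O1 as its ring oxygen and C5 as its carbonyl carbon. The two fluorine atoms sit on the carbon attached to C6, and no bond to them changes.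

Two ring bonds break, C8-C6 and O1-C5, and these two share no atom. The two remaining ring bonds stay in place: C8-C5 rises to a double bond, and C6-O1 rises to a double bond. So one molecule of reactant gives two molecules of product. In `C[C:6](=[O:1])C(F)F`, a ketone, C6 bears O1 as its carbonyl oxygen, beside the methyl and difluoromethyl groups, and the stereocentre is gone. In `[CH2:8]=[C:5]=O`, C5 bears two double bonds, one to its oxygen and one to C8, and C8 keeps its two hydrogens.

On geometries from B3LYP-D3(BJ)/def2-SVP throughout: electronic energies in the gas phase, with barriers from the reactant at its lowest located minimum. This step's barrier is 54.3 kcal/mol at B3LYP-D3(BJ)/def2-SVP and 58.3 kcal/mol at ωB97M-V/def2-TZVP: it moves by +4.0 kcal/mol. In its class, 161 steps computed alike, the same change comes to +5.4 kcal/mol in the median and to between +3.5 kcal/mol and +7.9 kcal/mol in eight of ten: this step lies inside that span. For a next step of this class computed alike: add the class's median to the barrier at B3LYP-D3(BJ)/def2-SVP and allow for 2.5 kcal/mol: so near the sum came to the barrier at ωB97M-V/def2-TZVP in eight of ten or more of these steps. This step's own sum, 59.7 kcal/mol, misses its barrier at ωB97M-V/def2-TZVP by 1.4 kcal/mol: within the allowance.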